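Which bonds change when this six-membered ring loses carbon dioxide, and how high is the barrier?

Start from what the drawing shows at the reacting atoms: `C[C@@H:7]1[O:5][C:9](=O)[CH2:1][CH:2]=[C:8]1c1cc(F)cc(F)c1>>C/[CH:7]=[C:8](/c1cc(F)cc(F)c1)[CH:2]=[CH2:1].O=[C:9]=[O:5]`. As drawn, from left to right, this step is a retro-hetero-Diels-Alder loss of carbon dioxide from a 3,6-dihydro-2-pyranone to a diene. The reactant, `C[C@@H:7]1[O:5][C:9](=O)[CH2:1][CH:2]=[C:8]1c1cc(F)cc(F)c1`, is a ring of six atoms: C7, O5, C9, C1, C2, C8 and back to C7. C7 is a stereocentre that carries a methyl group and one hydrogen, and it is bonded to the ring oxygen O5 and to C8. C9 is a carbonyl carbon, bonded to O5 and to the methylene carbon C1. C2 carries one hydrogen and is double-bonded to C8, and C8 carries a phenyl ring with two fluorine atoms, both meta to the point of attachment.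

Two bonds break: C1-C9 and C7-O5. O5-C9 gains double-bond character. C9 with its two oxygens leaves as carbon dioxide, `O=C=O`. In the chain of four carbons, C1-C2 rises to a double bond, C8-C7 rises to a double bond, and C2-C8 drops to a single bond. That chain is the diene `[CH2:1]=[CH:2]/[C:8](=[CH:7]\C)c1cc(F)cc(F)c1`, with a methylene end at C1, the methyl group on C7 at its other end, and the fluorinated phenyl ring on C8.

The barriers told here are electronic energies, all at B3LYP-D3(BJ)/def2-SVP; every barrier is taken from the reactant at its lowest located minimum; a solvent model enters by single points alone, on the geometries optimised in the gas phase. In the gas phase this step's barrier is 44.6 kcal/mol; in a conductor-like polarizable continuum model of acetonitrile it is 43.0 kcal/mol, and the shift is -1.6 kcal/mol. With 493 steps of this class counted, the same change of medium shifts the barrier by -2.4 kcal/mol in the median, and by -4.2 kcal/mol to -0.8 kcal/mol in eight of ten; this step belongs to those counted and lies within that span. With a further step of the class in view, take 2.4 kcal/mol off the value in the gas phase, and the result estimates that step's barrier in the conductor-like model of acetonitrile; the margin that goes with the estimate is 1.8 kcal/mol (so far does the span reach from its median); that margin is on the change of medium alone; at 1.8 kcal/mol the margin is over half of the median's 2.4 kcal/mol: the rule says which way the barrier shifts rather than how far. Taking this step as the case, 44.6 kcal/mol less 2.4 kcal/mol is 42.2 kcal/mol; the calculation in the conductor-like model of acetonitrile gives 43.0 kcal/mol; the two lie 0.8 kcal/mol apart, inside the margin; had nothing been taken off, 1.6 kcal/mol would lie between the two.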